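`CC[S:4][O:5][CH2:8][C:1]#[C:3]C`

Let us begin with what sits around the reacting atoms. S4 carries an ethyl group and is joined to O5. O5 is joined to the methylene carbon C8, C8 is joined to the alkyne carbon C1, and the other alkyne carbon, C3, bears a methyl group. Written out with these labels, the reaction is `CC[S:4][O:5][CH2:8][C:1]#[C:3]C>>CC[S@:4]([C:3](C)=[C:1]=[CH2:8])=[O:5]`. As drawn, from left to right, this step is a [2,3]-sigmatropic rearrangement of a propargylic sulfenate to an allenyl sulfoxide. We can read the bond changes straight off the drawing. C3-S4 forms and C8-O5 breaks. In the same step, C1-C8 rises to a double bond, O5-S4 rises to a double bond, and C3-C1 drops to a double bond. The ethyl group on S4 and the methyl group on C3 stay where they are. The reacting atoms S4, O5, C8, C1 and C3 form a ring of five atoms at the transition state.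

Before any numbers, let us hear what a forecaster expected from these structures alone. The forecaster reasoned that the five atoms would close in a single cyclic motion. It expected one stage through one transition state. The forecaster judged the sulfenate carbon-oxygen bond to be weak. It expected the product to gain a strongly bound sulfur-oxygen unit. The forecaster concluded that so downhill a step should have an early transition state. The forecaster thought that C8-O5 would stretch readily as the weak link. It expected the forming of C3-S4 to lag because the alkyne would have to bend and rehybridize. C8-O5 should then break ahead of the forming of C3-S4. The forecaster inferred the size of the barrier from that weak bond and that driving force.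

Now we walk the path. The level is B3LYP-D3(BJ)/def2-SVP in the gas phase and the energies are given in electronic energy, unless something else is named; a barrier is counted from the minimum at the reactant end of the path. By bond order is meant the Wiberg bond order in the IAO basis. Let us keep our eyes on S4 and C3, and on C8 and O5. At 24% of the stretch of the path in which the bonds change the electronic energy at B3LYP-D3(BJ)/def2-SVP in the gas phase is 17.1 kcal/mol above the minimum at the reactant end of the path, with C3-S4 at 2.52 Å (bond order 0.17), C8-O5 at 1.60 Å (0.77).

Where does the transition state lie? The transition state lies at 45% of the stretch of the path in which the bonds change. As for its character, the blind forecast that the transition state would be early does not hold: judged by how far the bond changes have come at the transition state, 53% on average (under 40% early, over 60% late), the transition state is central; the per cent of the stretch says where it lies on the way, which is another measure. How high is the saddle point? The calculation gives a barrier in electronic energy above the minimum at the reactant end of the path at ωB97M-V/def2-TZVP//B3LYP-D3(BJ)/def2-SVP in the gas phase that comes to 24.1 kcal/mol. Beside it stands a barrier in electronic energy above the minimum at the reactant end of the path at B3LYP-D3(BJ)/def2-SVP in the gas phase that comes to 23.2 kcal/mol. The blind forecast of 18.0 kcal/mol for the barrier in electronic energy above the minimum at the reactant end of the path at B3LYP-D3(BJ)/def2-SVP in the gas phase lies 5.2 kcal/mol under the calculated value. The blind forecast that the path would run in one stage holds: the path runs in one stage. On the sequence of the two bonds, the forecast that C8-O5 would change before C3-S4 along the path has the numbers leaning its way: the bond orders further along put C8-O5 ahead, though not by enough on every measure for a firm call.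

We move on and stay with the same four atoms, S4, C3, C8 and O5. At 77% of the stretch of the path in which the bonds change the electronic energy at B3LYP-D3(BJ)/def2-SVP in the gas phase is 16.9 kcal/mol above the minimum at the reactant end of the path, with C3-S4 at 1.99 Å (bond order 0.67), C8-O5 at 2.45 Å (0.11). At 77% of that stretch the path is not yet at its end: the energy there lies 8.2 kcal/mol above the minimum at the product end of the path. The step as a whole comes out with a reaction energy of 8.7 kcal/mol in electronic energy between the minima at the two ends of the path at B3LYP-D3(BJ)/def2-SVP in the gas phase. A basis as small as def2-SVP describes oxidised sulfur poorly. This step's reaction energy is better taken from ωB97M-V/def2-TZVP, which on the same geometries gives -0.5 kcal/mol. By experiment this kind of rearrangement runs downhill, even where a calculation makes it uphill: in solution, propargylic sulfenates as a rule turn wholly into the allenyl sulfoxides.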